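Question: what is the barrier of the step `O=c1o[cH:8][cH:6][cH:3][cH:9]1.COC(=O)[C:4](Br)=[CH2:5]>>COC(=O)[C@:4]1(Br)[C@H:8]2OC(=O)[C@H:9]([CH:3]=[CH:6]2)[CH2:5]1`, and how many numbers can rightly carry that name?

Two new bonds have to be made, C9-C5 and C8-C4, and no bond in the drawing breaks outright. Between the two sides of the drawing, C5-C4 drops to a single bond, as do C9-C3 and C6-C8, while C3-C6 rises to a double bond. In `[CH2:5]=[C:4](Br)C(=O)OC`, C4 carries the bromine and the ester group, and C5 is the methylene end of the same double bond. In `O=c1[cH:9][cH:3][cH:6][cH:8]o1`, C8 stands next to the ring oxygen and C9 next to the ring carbonyl carbon. C8 and C9 are the two ends of the carbon chain C8, C6, C3, C9, so each of them takes up one new bond, and the ring oxygen and the carbonyl carbon form a bridge between them in `COC(=O)[C@@]1(Br)C[C@H]2C=C[C@@H]1OC2=O`.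

The step drawn here, read from left to right, is a Diels-Alder reaction of a 2-pyrone with an alkene.

Three questions stand open. How high is the saddle point? From which starting point is that height counted? How far does the figure move with the method used for the energy?

What follows is electronic energy at ωB97M-V/def2-TZVP on geometries from B3LYP-D3(BJ)/def2-SVP in the gas phase wherever nothing else is named, with each barrier counted from the separated molecules. The calculation finds a 17.8 kcal/mol barrier at ωB97M-V/def2-TZVP//B3LYP-D3(BJ)/def2-SVP in the gas phase, in electronic energy, above the separated molecules.

The separated molecules are one starting point. The minimum at the reactant end of the path is another, and there the two molecules lie together as a complex. This second count comes out as a 24.4 kcal/mol barrier at ωB97M-V/def2-TZVP//B3LYP-D3(BJ)/def2-SVP in the gas phase, in electronic energy, above the complex of the two partners.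

How far apart do the two zeros lie? Counted from the complex of the two partners the barrier in electronic energy at B3LYP-D3(BJ)/def2-SVP in the gas phase is 8.7 kcal/mol higher than counted from the separated molecules. One caution: in a basis of this size each partner borrows the other's basis functions once the two are close, which lowers the complex and the transition state by a few kcal/mol against the separated molecules (basis-set superposition).

What happens to the number when the structures stay as they are and only the energy method changes? With the saddle point and the minima on both sides kept as optimised at B3LYP-D3(BJ)/def2-SVP, the barrier in electronic energy above the separated molecules in the gas phase comes to 12.9 kcal/mol at B3LYP-D3(BJ)/def2-SVP, 17.7 kcal/mol at B3LYP-D3(BJ)/def2-TZVP, 17.7 kcal/mol at M06-2X/def2-TZVP, 13.7 kcal/mol at PBE0-D3(BJ)/def2-TZVP and 17.8 kcal/mol at ωB97M-V/def2-TZVP.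

Taking these in turn, set against B3LYP-D3(BJ)/def2-SVP, B3LYP-D3(BJ)/def2-TZVP//B3LYP-D3(BJ)/def2-SVP raises the barrier, counted from the separated molecules, by 4.8 kcal/mol, both in electronic energy in the gas phase. Next, set against B3LYP-D3(BJ)/def2-SVP, M06-2X/def2-TZVP//B3LYP-D3(BJ)/def2-SVP raises the barrier, counted from the separated molecules, by 4.8 kcal/mol, both in electronic energy in the gas phase. Then, set against B3LYP-D3(BJ)/def2-SVP, PBE0-D3(BJ)/def2-TZVP//B3LYP-D3(BJ)/def2-SVP moves the barrier, counted from the separated molecules, by 0.8 kcal/mol, which counts as about the same, both in electronic energy in the gas phase.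

Where does the step lead? The path ends with a reaction energy of -24.1 kcal/mol at ωB97M-V/def2-TZVP//B3LYP-D3(BJ)/def2-SVP in the gas phase, in electronic energy, between the minima at the two ends of the path. It also shows a reaction energy of -17.6 kcal/mol at B3LYP-D3(BJ)/def2-SVP in the gas phase, in electronic energy, between the minima at the two ends of the path.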